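How far along its path does the saddle point of this step lie, and does the step stand where the others of its class stand?

Let us begin with what the structures themselves offer, the groups at the reacting atoms, and here is the reaction as drawn: `CC(=O)[C:2]#[N+:6][O-:3].C[C:8]#[C:7]C(F)F>>CC(=O)[c:2]1[n:6][o:3][c:8](C)[c:7]1C(F)F`. As drawn, from left to right, this step is a 1,3-dipolar cycloaddition of a nitrile oxide to an alkyne.

Take the left side molecule by molecule. In `CC(=O)[C:2]#[N+:6][O-:3]` the reacting chain runs C2, N6, O3. C2 carries an acetyl group, so a carbonyl carbon sits directly next to it. C2 is joined to N6 by a triple bond, N6 bears a formal positive charge, and O3, joined to N6 by a single bond, bears a formal negative charge. The acetyl group is the one substituent on this chain: N6 and O3 carry nothing else.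

Now the second molecule, `C[C:8]#[C:7]C(F)F`. Its triple bond joins C7 and C8. C8 carries a methyl group. C7 carries a difluoromethyl group, whose carbon holds two fluorine atoms and one hydrogen. Both alkyne carbons bear a substituent, and the two substituents are different, so it matters which end meets which atom of the chain.

The labels settle that. Two bonds form. C2-C7 forms between the carbon with the acetyl group and the carbon with the difluoromethyl group. O3-C8 forms between the oxygen and the carbon with the methyl group. No bond is drawn as breaking. The drawn triple bonds C2-N6 and C7-C8 both become bonds of a ring, and the formal charges on N6 and O3 are absent from the product, `CC(=O)c1noc(C)c1C(F)F`.

Walk round that product and you pass C2, N6, O3, C8 and C7, then return to C2. Each group stays on the atom that brought it. The acetyl group on C2 and the difluoromethyl group on C7 now stand on neighbouring ring atoms, and the methyl group on C8 stands on the ring atom between O3 and C7.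

At the saddle point the reacting atoms form a ring of five atoms.

Energies are electronic, at B3LYP-D3(BJ)/def2-SVP in the gas phase, counted from the complex of the two partners; how far a bond has come means the share made of its change in Wiberg bond order between the path's two ends. 15.9 kcal/mol is the barrier, -78.2 kcal/mol the reaction energy. The saddle point in numbers: C2-C7 2.25 Å (bond order 0.25) and O3-C8 2.45 Å (bond order 0.16). There the two forming bonds have come 17% of their way on the mean; in its class, 158 steps computed alike, the median is 18% and eight of ten lie between 16% and 20%: this step lies at the lower edge of that span, within a point of its end. Of these steps the half with a reaction energy of -76.0 kcal/mol or under has its saddle points at a median of 17%, the other half at 19%: in this class the bonds have come less far at the saddle points of the more downhill steps; this step is of the more downhill half. Three classes computed alike, in the order of their median reaction energies, each with that median and with the median of how far the bonds have come at its saddle points: this step's own class, 158 steps: -76.0 kcal/mol, 18%; 71 steps of the kind a 1,3-dipolar cycloaddition of a diazo compound to a carbonyl group: -10.6 kcal/mol, 42%; 51 steps of the kind a ring opening of an aziridine to an azomethine ylide: -1.2 kcal/mol, 58%. A next step of this step's class has 2 points to allow for around the class's median: eight of ten or more of its steps keep within that; less far the more downhill that next step is. At the more reliable ωB97M-V/def2-TZVP the median reaction energy for the ring opening of an aziridine to an azomethine ylide would be about +7 kcal/mol in place of -1.2 kcal/mol, so over half of the steps counted for it are uphill, not downhill.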